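Question: how high is the barrier of the step below, and how far does that number differ from level to level while the optimised structures stay as they are?

The step is `CN(C)[C:7](=[CH2:3])[CH2:9][O:5][CH-:6][c:4]1ccccc1>>CN(C)[C:7]([CH2:3][C@H:6]([O-:5])[c:4]1ccccc1)=[CH2:9]`. In `[CH2:3]=[C:7]([CH2:9][O:5][CH-:6][c:4]1ccccc1)N(C)C` the formal negative charge sits on C6, which carries the phenyl group through C4 and is bonded to O5. O5 leads to the methylene C9, and C9 stands on C7. C7 bears the dimethylamino group and a double bond to the methylene end C3. In `[CH2:9]=[C:7]([CH2:3][C@H:6]([O-:5])[c:4]1ccccc1)N(C)C` the negative charge sits on O5, and O5 remains on C6. C3-C6 forms and C9-O5 breaks. C7-C9 rises to a double bond, and C3-C7 drops to a single bond. The dimethylamino group remains on C7.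

As drawn, from left to right, this step is a [2,3]-Wittig rearrangement.

The saddle point and the minima on both sides were optimised at B3LYP-D3(BJ)/def2-SVP in gas phase, and every other level is a single point on those geometries. The level is B3LYP-D3(BJ)/def2-SVP in the gas phase and the energies are given in electronic energy, unless something else is named; a barrier is counted from the reactant at its lowest located minimum.

What does each single point do to the barrier of the geometry's own level, and in which direction? For the first single point, set against B3LYP-D3(BJ)/def2-SVP, B3LYP/6-31G(d)//B3LYP-D3(BJ)/def2-SVP moves the barrier, counted from the reactant at its lowest located minimum, by 1.0 kcal/mol, which counts as about the same, both in electronic energy in the gas phase. For the second, set against B3LYP-D3(BJ)/def2-SVP, M06-2X/def2-TZVP//B3LYP-D3(BJ)/def2-SVP raises the barrier, counted from the reactant at its lowest located minimum, by 5.6 kcal/mol, both in electronic energy in the gas phase. For the third, set against B3LYP-D3(BJ)/def2-SVP, ωB97M-V/def2-TZVP//B3LYP-D3(BJ)/def2-SVP raises the barrier, counted from the reactant at its lowest located minimum, by 6.2 kcal/mol, both in electronic energy in the gas phase. The last two single points share one name and differ in basis set. Of this pair, taking the first, set against B3LYP-D3(BJ)/def2-SVP, ωB97X-D/6-311+G(d,p)//B3LYP-D3(BJ)/def2-SVP raises the barrier, counted from the reactant at its lowest located minimum, by 4.7 kcal/mol, both in electronic energy in the gas phase. Taking the second, set against B3LYP-D3(BJ)/def2-SVP, ωB97X-D/def2-SVP//B3LYP-D3(BJ)/def2-SVP raises the barrier, counted from the reactant at its lowest located minimum, by 6.4 kcal/mol, both in electronic energy in the gas phase.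

How high is the barrier itself at each level? The levels keep the same order, with the geometry's own in front. With the saddle point and the minima on both sides kept as optimised at B3LYP-D3(BJ)/def2-SVP, the barrier in electronic energy above the reactant at its lowest located minimum in the gas phase comes to 9.1 kcal/mol at B3LYP-D3(BJ)/def2-SVP, 8.1 kcal/mol at B3LYP/6-31G(d), 14.7 kcal/mol at M06-2X/def2-TZVP, 15.3 kcal/mol at ωB97M-V/def2-TZVP, 13.8 kcal/mol at ωB97X-D/6-311+G(d,p) and 15.5 kcal/mol at ωB97X-D/def2-SVP.

What separates the two sides of the step in energy? The level of the geometries gives a -25.3 kcal/mol reaction energy in electronic energy between the separate, relaxed molecules of the two sides at B3LYP-D3(BJ)/def2-SVP in the gas phase. The first single point gives a -25.5 kcal/mol reaction energy in electronic energy between the separate, relaxed molecules of the two sides at B3LYP/6-31G(d)//B3LYP-D3(BJ)/def2-SVP in the gas phase. Then comes a -24.5 kcal/mol reaction energy in electronic energy between the separate, relaxed molecules of the two sides at M06-2X/def2-TZVP//B3LYP-D3(BJ)/def2-SVP in the gas phase. The third single point has a -28.2 kcal/mol reaction energy in electronic energy between the separate, relaxed molecules of the two sides at ωB97M-V/def2-TZVP//B3LYP-D3(BJ)/def2-SVP in the gas phase. The pair that shares one name opens with a -29.8 kcal/mol reaction energy in electronic energy between the separate, relaxed molecules of the two sides at ωB97X-D/6-311+G(d,p)//B3LYP-D3(BJ)/def2-SVP in the gas phase. Its second member closes the series with a -26.9 kcal/mol reaction energy in electronic energy between the separate, relaxed molecules of the two sides at ωB97X-D/def2-SVP//B3LYP-D3(BJ)/def2-SVP in the gas phase.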